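Groups on and next to the reacting atoms, straight from the drawing: `C[C:11]1=[C:9](C#N)[C@H:6]2[CH2:10][CH2:4][C@@H:8]1[C:3](Cl)=[CH:7]2>>C[c:11]1[cH:8][c:3](Cl)[cH:7][cH:6][c:9]1C#N.[CH2:4]=[CH2:10]`. The step drawn here, read from left to right, is a retro-Diels-Alder loss of an alkene from a bicyclooctadiene to an arene. C6 and C8 are the two bridgeheads of `C[C:11]1=[C:9](C#N)[C@@H:6]2[CH:7]=[C:3](Cl)[C@H:8]1[CH2:4][CH2:10]2`, each with one hydrogen. Next to C6 stand C9, which carries the cyano group, and C7, which carries a hydrogen. Next to C8 stand C11, which carries the methyl group, and C3, which carries the chlorine. Three two-carbon bridges join C6 and C8: C9 and C11, double-bonded to each other; C7 and C3, also double-bonded to each other; and C10 and C4, two methylene groups joined by a single bond. C6-C10 breaks and C8-C4 breaks, which detaches that saturated bridge. C4-C10 rises to a double bond, giving the ethene `C=C`. The six carbons C6, C9, C11, C8, C3 and C7 make up the six-membered ring of `C[c:11]1[cH:8][c:3](Cl)[cH:7][cH:6][c:9]1C#N`. C6-C7, C6-C9, C3-C8 and C8-C11, drawn single in the reactant, gain double-bond character, while C7-C3 and C11-C9, drawn double there, become bonds of the arene ring. One level serves throughout, B3LYP-D3(BJ)/def2-SVP, and the energies are electronic; each barrier stands above the reactant at its lowest located minimum; no structure was relaxed in a solvent model: each such model acts on the gas-phase geometries as they are. For this step a barrier of 31.4 kcal/mol in the gas phase stands beside one of 31.2 kcal/mol in a conductor-like polarizable continuum model of acetonitrile, and the shift is -0.2 kcal/mol. Taking the 158 counted steps of the class together, this change of medium moves the barrier by -0.7 kcal/mol in the median; -1.2 kcal/mol to -0.1 kcal/mol covers eight of ten steps; this step is one of the counted; it lies within that span. For a further step that belongs to this class, the barrier in the gas phase less 0.7 kcal/mol serves as the estimate of the one in the conductor-like model of acetonitrile; the margin on that is 0.6 kcal/mol (so far does the span reach from its median); the margin tells how well the one medium's barrier can stand in for the other's, nothing on the continuum model's accuracy; with 0.6 kcal/mol of margin on 0.7 kcal/mol, eight cases of ten share the sign of the shift, while its size runs from -1.2 kcal/mol to -0.1 kcal/mol. On the present step 31.4 kcal/mol less 0.7 kcal/mol comes out at 30.7 kcal/mol; the barrier computed in the conductor-like model of acetonitrile is 31.2 kcal/mol, and that leaves 0.5 kcal/mol, inside the margin; with nothing taken off the gap would be 0.2 kcal/mol: on this step the rule does worse than leaving the barrier as it is.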